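Bonds to make and break in `C[BH-:6](C)[N+:4](c1ccoc1)=[CH2:1]>>C[B:6](C)[N:4](c1ccoc1)[CH3:1]`: H6-C1 forms and B6-H6 breaks. The step drawn here, read from left to right, is a hydride shift from boron to carbon in the Lewis adduct of a borane and an imine. The step starts from the Lewis adduct of the borane and the imine, and the B-N bond stays; the saddle point and the path are computed here for that adduct alone, in the gas phase. In the reactant N4 carries the formal positive charge and has three neighbours: C1 through a double bond, B6, and a ring carbon of a furan. That furan is a five-membered ring with one oxygen, and N4 is bonded to the ring carbon one atom removed from that oxygen. C1 is a methylene end, bearing two hydrogens beside its bond to N4. B6 carries the formal negative charge and has four neighbours: two methyl groups, N4 and H6. B6 and C1 are both bonded to N4, so the hydrogen that changes partners travels between two atoms that share one neighbour. C1-N4 drops to a single bond. In the product `C[B:6](C)[N:4]([CH3:1])c1ccoc1`, C1 is a methyl group on N4, its third hydrogen being H6. B6 bears two methyl groups and N4, with three neighbours and no formal charge, and N4 is neutral with three single bonds. On geometries from B3LYP-D3(BJ)/def2-SVP throughout: electronic energies in the gas phase, with barriers from the reactant at its lowest located minimum. -0.8 kcal/mol: by so much this step's barrier moves from M06-2X/def2-TZVP, 25.6 kcal/mol, to ωB97M-V/def2-TZVP, 24.8 kcal/mol. In its class the 108 steps computed alike have a median move of -0.5 kcal/mol; the middle eight tenths reach from -0.9 kcal/mol to +0.3 kcal/mol: this step lies inside that span. A small median move, -0.5 kcal/mol: the allowance is what to mind; take the barrier at M06-2X/def2-TZVP of a next step computed alike and add the median of its class; the barrier at ωB97M-V/def2-TZVP should lie within 0.8 kcal/mol of that: among the steps counted the allowance covered eight of ten or more. Left as they are, this step's two barriers are 0.8 kcal/mol apart; the sum with the median, 25.1 kcal/mol, is 0.3 kcal/mol off, within the allowance. The 108 steps counted include this step.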